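In `FC(F)(F)c1cccc(C[C:2]#[CH:5])c1.C[B:1](C)[Cl:3]>>C[B:1](C)/[CH:5]=[C:2](/Cc1cccc(C(F)(F)F)c1)[Cl:3]`, two bonds have to form, C5-B1 and C2-Cl3, and one has to break, B1-Cl3. C5-C2 is drawn as a triple bond on the left and as a double bond on the right. As drawn, from left to right, this step is a haloboration of an alkyne, boron and the halogen adding to one side over four centres. The alkyne is terminal: C5 carries hydrogen, and C2 carries the methylene group that links it to a benzene ring with a trifluoromethyl group in the meta position. B1 carries two methyl groups besides Cl3. In the drawn product, B1 is bonded to C5 and Cl3 to C2, the two on the same side of the double bond.

The step has a saddle point, and its height can be quoted in several ways. How high is it above the two separated molecules? What becomes of that height on the way from bare electronic energy through zero-point energy and enthalpy to free energy? What do the treatment of low modes and the standard state do to it?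

What follows is electronic energy at ωB97M-V/def2-TZVP on geometries from B3LYP-D3(BJ)/def2-SVP in the gas phase, with each barrier counted from the separated molecules, wherever nothing else is named. The starting point for this step is a 15.1 kcal/mol barrier at ωB97M-V/def2-TZVP//B3LYP-D3(BJ)/def2-SVP in the gas phase, in electronic energy, above the separated molecules. Zero-point energy enters next, and the calculation places the saddle point at a 16.0 kcal/mol barrier at ωB97M-V/def2-TZVP//B3LYP-D3(BJ)/def2-SVP in the gas phase, in electronic energy with zero-point energy, above the separated molecules. Going from electronic energy to electronic energy with zero-point energy at B3LYP-D3(BJ)/def2-SVP in the gas phase moves the barrier, counted from the separated molecules, by 0.9 kcal/mol: the two values count as about the same. The enthalpy comes as a 15.3 kcal/mol barrier at ωB97M-V/def2-TZVP//B3LYP-D3(BJ)/def2-SVP in the gas phase, in enthalpy, above the separated molecules. Going from electronic energy to enthalpy at B3LYP-D3(BJ)/def2-SVP in the gas phase moves the barrier, counted from the separated molecules, by 0.2 kcal/mol: the two values count as about the same.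

The quantity of activation that enters a rate through transition state theory is the difference between the saddle point and the separated reactants in their standard state, with the thermal terms of both included. With harmonic vibrations, the step has a 29.2 kcal/mol barrier at ωB97M-V/def2-TZVP//B3LYP-D3(BJ)/def2-SVP in the gas phase, in free energy (harmonic, 1 atm), above the separated molecules. Going from electronic energy to free energy (harmonic, 1 atm) at B3LYP-D3(BJ)/def2-SVP in the gas phase raises the barrier, counted from the separated molecules, by 14.1 kcal/mol. The low modes can also be handled after Grimme, and that treatment gives a 30.0 kcal/mol barrier at ωB97M-V/def2-TZVP//B3LYP-D3(BJ)/def2-SVP in the gas phase, in free energy (low modes after Grimme, 1 atm), above the separated molecules.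

The standard state is the remaining choice. With harmonic vibrations and a molar standard state, the computed value is a 27.3 kcal/mol barrier at ωB97M-V/def2-TZVP//B3LYP-D3(BJ)/def2-SVP in the gas phase, in free energy (harmonic, 1 M), above the separated molecules. The Grimme treatment with the same molar standard state gives a 28.1 kcal/mol barrier at ωB97M-V/def2-TZVP//B3LYP-D3(BJ)/def2-SVP in the gas phase, in free energy (low modes after Grimme, 1 M), above the separated molecules.

The path ends at the chlorinated alkenylborane drawn on the right. The step has a -9.3 kcal/mol reaction energy at B3LYP-D3(BJ)/def2-SVP in the gas phase, in electronic energy, between the minima at the two ends of the path. The path closes with a -7.8 kcal/mol reaction energy at ωB97M-V/def2-TZVP//B3LYP-D3(BJ)/def2-SVP in the gas phase, in electronic energy, between the minima at the two ends of the path.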